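Question: how far along its path does the saddle point of this step lie, and where does the step stand among the others of its class?

The groups at the reacting atoms can be read straight off the drawing: `C[CH2:5][C:6]Cl>>C/[CH:5]=[CH:6]/Cl`. On the left, C6 carries a chlorine atom and is joined to C5; it has two bonds as drawn and holds no hydrogen. Its neighbour C5 carries a methyl group and two hydrogens, one of which is named H5 in this text. C6 therefore bears an ethyl group, whose methylene carbon is C5. The reactant is a chain of three carbons with chlorine at one end, and it has no ring and no formal charge. On the right, the same three carbons form a chain, with a methyl group on C5 and chlorine on C6, and each of these two atoms holds one hydrogen.

As drawn, from left to right, this step is a 1,2-shift of hydrogen in a singlet carbene.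

The carbene carbon is C6, and the atom that moves is H5, which starts on the neighbouring carbon C5. Three bonds change in this step. H5-C6 forms, and this gives C6 its hydrogen. H5-C5 breaks, and this leaves C5 with the unnamed hydrogen and the methyl group. C5-C6 rises to a double bond. Every other bond stays as drawn: the chlorine atom remains on C6, and the methyl group remains on C5. The reaction as drawn has one molecule on each side, with no partner and no reagent, so the two sides are isomers. The product is an alkene whose two doubly bonded carbons are C5 and C6, and the chlorine atom that stood on the carbene carbon now stands on one of these alkene carbons. The question therefore concerns a single path, which carries H5 from C5 to C6 while C5 and C6 become doubly bonded.

A bond's progress is the share made of its change in Wiberg bond order from end to end of the path; the energies, electronic, in the gas phase, at B3LYP-D3(BJ)/def2-SVP, count from the minimum at the reactant end of the path. 9.4 kcal/mol up to the saddle point, -61.4 kcal/mol from end to end of the path. At the saddle point H5-C6 measures 1.32 Å (bond order 0.45) and H5-C5 measures 1.30 Å (bond order 0.46). At the saddle point the two forming and breaking bonds have come 46% of their way on the mean; its class, 74 steps computed alike, has a median of 48%, with eight of ten from 38% to 52%: this step lies inside that span. Halved at the median of their reaction energies, -53.6 kcal/mol, these steps show a median of 44% at the saddle points of the more downhill half and of 51% in the other half: in this class the bonds have come less far at the saddle points of the more downhill steps; this step is of the more downhill half. Three classes computed alike, in the order of their median reaction energies, each with that median and with the median of how far the bonds have come at its saddle points: this step's own class, 74 steps: -53.6 kcal/mol, 48%; 2,118 steps of the kind a Claisen-type [3,3]-sigmatropic rearrangement of an allyl vinyl or allyl aryl ether, sulfide or amine: -16.3 kcal/mol, 44%; 175 steps of the kind a 1,5-shift of an acyl group between the two oxygens of an enol ester of a 1,3-dicarbonyl compound: +0.3 kcal/mol, 50%. On a next step of this step's class allow for 10 points to either side of the class's median: eight of ten or more of its steps lie within that; less far the more downhill that next step is.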